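Start with the molecule as drawn, `COC[C:5]([CH2:8][CH2:2][CH:6]=[CH2:1])=[CH2:3]`. Six carbons carry the reaction: C3 is doubly bonded to C5, C5 is singly bonded to C8, C8 to C2, C2 to C6, and C6 is doubly bonded to C1. The only substituent on this chain is the methoxymethyl group, and it sits on C5. C1 and C3 are methylene ends of the two alkenes, C8 and C2 are the saturated methylene carbons between them, and C6 bears a single hydrogen.

Which bonds must change? C1-C3 forms between the two alkene ends, and C2-C8 breaks in the middle of the chain. C6-C2 and C8-C5 rise to double bonds, while C1-C6 and C5-C3 drop to single bonds. The product, `COC[C:5](=[CH2:8])[CH2:3][CH2:1][CH:6]=[CH2:2]`, is the same compound as the reactant with the carbons in exchanged roles. At the transition state the reacting atoms form a ring of six, in the chair shape.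

What would one expect from this alone? The forecaster reasoned that reactant and product, being the same compound, should give a profile symmetric about the saddle point, so that the transition state would be central. It reasoned that a shift of this kind around six carbons should run in one stage, with no intermediate. The forecaster judged the methoxymethyl group to act as an alkyl-like perturbation, so that the forming and the breaking bond would change together. For the barrier, the forecaster assumed the value usual for the unsubstituted parent with a functional of this type, and it expected the substituent to take a small amount off.

Two conventions come next. For the energies, barriers are counted from the minimum at the reactant end of the path; unless something else is named they are given in electronic energy, in the gas phase, at B3LYP-D3(BJ)/def2-SVP. For the bonds, bond orders are Wiberg bond orders in the IAO basis and charges are IAO charges.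

Where do the atoms stand at the start of the stretch? Look at the distance between the two alkene ends and at the bond in the middle of the chain: at 3% of the stretch of the path in which the bonds change the electronic energy at B3LYP-D3(BJ)/def2-SVP in the gas phase is 11.2 kcal/mol above the minimum at the reactant end of the path, with C1-C3 at 2.59 Å (bond order 0.06), C2-C8 at 1.59 Å (0.94).

The next place to look is the top of the profile, with the same two bonds in view. There, at 49% of that stretch the energy is 32.9 kcal/mol, with C1-C3 at 2.06 Å (bond order 0.48), C2-C8 at 2.03 Å (0.52).

Where does the saddle point lie? In the calculation, the transition state comes at 51% of the stretch of the path in which the bonds change. The blind forecast that the transition state would be central holds: judged by how far the bond changes have come, the transition state is central.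

Now the sequence of the two sigma bonds. Along the path C1-C3 reaches half of its change at 50% of the stretch of the path in which the bonds change, and C2-C8 reaches half of its change at 51% of that stretch. The blind forecast that the two bonds would change together along the path is left without a verdict here.

As for the form of the profile, the forecast that the path would run in one stage holds: the path runs in one stage.

How high is the climb? The path's own level yields a 33.0 kcal/mol barrier in electronic energy above the minimum at the reactant end of the path at B3LYP-D3(BJ)/def2-SVP in the gas phase. A single-point energy on the same geometries gives a 38.2 kcal/mol barrier in electronic energy above the minimum at the reactant end of the path at ωB97M-V/def2-TZVP//B3LYP-D3(BJ)/def2-SVP in the gas phase. On the height, the blind forecast of 32.0 kcal/mol for the barrier in electronic energy above the minimum at the reactant end of the path at B3LYP-D3(BJ)/def2-SVP in the gas phase came out 1.0 kcal/mol too low, which counts as a hit.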